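Same two starting molecules on every path: the diene `Br[C:7]([CH:9]=[CH2:8])=[CH2:5]` and the dienophile `C/[CH:2]=[CH:4]/C=O`. What differs is how they meet. Reading the labels: bromine hangs on C7, one of the diene's two inner carbons, and C5 and C8 are the diene's ends. C2 carries the methyl group, C4 the formyl group.

Fork number one is the pairing of ends. On the para paths, drawn here as `Br[C:7]([CH:9]=[CH2:8])=[CH2:5].C/[CH:2]=[CH:4]/C=O>>C[C@@H:2]1[CH2:5][C:7](Br)=[CH:9][CH2:8][C@H:4]1C=O`, C8-C4 and C5-C2 form. On the meta paths, drawn as `Br[C:7]([CH:9]=[CH2:8])=[CH2:5].C/[CH:2]=[CH:4]/C=O>>C[C@@H:2]1[CH2:8][CH:9]=[C:7](Br)[CH2:5][C@H:4]1C=O`, C8-C2 and C5-C4 form. The two rings differ in where C4 and C7 end up: across the ring from each other in the para product, with C5 between them in the meta product.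

Fork number two leaves the bonds alone and goes by a name, exo or endo. The reference group is the formyl group: in endo it points towards the diene's two inner carbons, in exo away from them. Each pairing comes in both forms, four paths in all. Their products, in the order exo para, endo para, endo meta, exo meta: `C[C@@H]1CC(Br)=CC[C@H]1C=O`, `C[C@H]1CC(Br)=CC[C@@H]1C=O`, `C[C@H]1CC=C(Br)C[C@@H]1C=O`, `C[C@@H]1CC=C(Br)C[C@H]1C=O`. Within each pairing the exo and endo products are drawn as mirror images, but the hand is arbitrary: each path gives both enantiomers.

Some changes are common to all four. C9-C7 rises to a double bond, while C8-C9, C7-C5 and C4-C2 each drop to a single bond. The reacting atoms form a ring of six atoms at every transition state, and the carbonyl group on C4 is s-cis in each, its oxygen on the same side of its bond to C4 as the double bond C4-C2.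

Open questions. What barrier does each path have? Does the pairing separate them, or the exo and endo name, or neither?

The charges are IAO charges and the bond orders are of Wiberg's kind, in the IAO basis, at B3LYP-D3(BJ)/def2-SVP. At each transition state, how far have the new bonds come?

For the para pairing, C8-C4 and C5-C2 are the forming bonds, and on average the two forming bonds stand at 36% of their change in bond order at the transition state of the exo para path; beside that stands a synchronicity of 0.70 at the transition state of the exo para path. The endo partner comes to a synchronicity of 0.69 at the transition state of the endo para path, and on average the two forming bonds stand at 35% of their change in bond order at the transition state of the endo para path. Over on the meta pairing, C8-C2 and C5-C4 are the forming bonds: on average the two forming bonds stand at 36% of their change in bond order at the transition state of the exo meta path, beside a synchronicity of 0.77 at the transition state of the exo meta path. Then its endo partner: on average the two forming bonds stand at 36% of their change in bond order at the transition state of the endo meta path, beside a synchronicity of 0.73 at the transition state of the endo meta path.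

Time for energies. The setting, unless another is named: electronic energy, ωB97M-V/def2-TZVP//B3LYP-D3(BJ)/def2-SVP, the gas phase, with a barrier measured from the separated molecules. How high is each barrier?

In rising order of the barrier in electronic energy above the separated molecules at ωB97M-V/def2-TZVP//B3LYP-D3(BJ)/def2-SVP in the gas phase: the exo para path, 18.6 kcal/mol, and the exo meta path, 19.2 kcal/mol, and the endo para path, 19.5 kcal/mol, and the endo meta path, 19.6 kcal/mol, about the same.

Now the pairing question within exo: the barrier in electronic energy above the separated molecules at ωB97M-V/def2-TZVP//B3LYP-D3(BJ)/def2-SVP in the gas phase of the exo meta path and that of the exo para path lie 0.6 kcal/mol apart, which counts as about the same. The exo para path and the exo meta path lie too close to name a winner. The exo or endo question within para: the barrier in electronic energy above the separated molecules at ωB97M-V/def2-TZVP//B3LYP-D3(BJ)/def2-SVP in the gas phase of the endo para path and that of the exo para path lie 0.9 kcal/mol apart, which counts as about the same. Across the whole set the calculation has a range of 1.0 kcal/mol between the lowest and the highest value of the barrier in electronic energy above the separated molecules at ωB97M-V/def2-TZVP//B3LYP-D3(BJ)/def2-SVP in the gas phase in the series.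

What sets the four transition states apart? Which of the two new bonds has come further in each? On the para side, C5-C2 is further along than C8-C4 at the transition state of the exo para path, and at the transition state of the endo para path, C5-C2 is further along than C8-C4. On the meta side, at the transition state of the exo meta path, C5-C4 is less advanced than C8-C2, and at the transition state of the endo meta path, C8-C2 is further along than C5-C4. As for the place on the path, the transition state is early in all four paths.

Now the charges on the dienophile carbons, one path at a time. Here stand C4 with a charge of -0.21 e at the transition state of the exo para path and C2 with a charge of -0.07 e. Next come C4 with a charge of -0.20 e at the transition state of the endo para path and C2 with a charge of -0.08 e. Then C4 with a charge of -0.20 e at the transition state of the exo meta path and C2 with a charge of -0.07 e appear. The set ends with C4 with a charge of -0.19 e at the transition state of the endo meta path and C2 with a charge of -0.08 e.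

And the products? In rising order of the reaction energy in electronic energy between the separate, relaxed molecules of the two sides at ωB97M-V/def2-TZVP//B3LYP-D3(BJ)/def2-SVP in the gas phase: the endo para path, -44.0 kcal/mol, and the exo para path, -44.0 kcal/mol, and the endo meta path, -43.1 kcal/mol, and the exo meta path, -43.1 kcal/mol, about the same.

For comparison, a second set of barriers: here come a barrier on the exo para path of 11.3 kcal/mol in electronic energy above the separated molecules at B3LYP-D3(BJ)/def2-SVP in the gas phase and a barrier on the exo meta path of 12.2 kcal/mol in electronic energy above the separated molecules at B3LYP-D3(BJ)/def2-SVP in the gas phase. Beside them stand a barrier on the endo para path of 12.5 kcal/mol in electronic energy above the separated molecules at B3LYP-D3(BJ)/def2-SVP in the gas phase and a barrier on the endo meta path of 12.8 kcal/mol in electronic energy above the separated molecules at B3LYP-D3(BJ)/def2-SVP in the gas phase.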